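`C[C@H]1Cc2o/c(=N\c3c(Cl)cc(Cl)cc3Cl)sc2[C:5](=[O:4])C1.[RuH2:3]<-1<-2(<-[P](C(C)C)(C(C)C)CC[NH:6]2CC[P]1(C(C)C)C(C)C)<-[C-]#[O+]`

Look first at what you find on both sides of the step: Ru3 keeps its carbon monoxide, its other hydride and its pincer, N6 keeps H6, and the fused ring system keeps its trichlorophenyl imine. Here is the step you are reading.

`C[C@H]1Cc2o/c(=N\c3c(Cl)cc(Cl)cc3Cl)sc2[C:5](=[O:4])C1.[RuH2:3]<-1<-2(<-[P](C(C)C)(C(C)C)CC[NH:6]2CC[P]1(C(C)C)C(C)C)<-[C-]#[O+]>>C[C@H]1Cc2o/c(=N\c3c(Cl)cc(Cl)cc3Cl)sc2[C@H:5]([O-:4])C1.[RuH+:3]<-1<-2(<-[C-]#[O+])<-[P](C(C)C)(C(C)C)CC[NH:6]1CC[P]2(C(C)C)C(C)C`

The step is the shift of a hydride from a pincer complex of ruthenium to a carbonyl group, as far as the ion pair. By the drawing, C5-H3 forms, and Ru3-H3 breaks. A neural network potential named OrbMol v2 yielded energies and structures. What sits on the metal? At the start Ru3 bears carbon monoxide and an amine pincer with two diisopropylphosphino arms. At the start the two molecules lie together as a single complex.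

The forecaster saw the structures, the type of step, the method and a remark on the start, and no number. The forecaster reasoned that the opposed hydrides on the metal pushed hard on each other, which left H3 unusually hydridic and its bond to Ru3 already weak. It judged that the phosphine arms and the amine kept the metal a good donor despite the pull of the carbon monoxide. It expected N6-H6 to hold the carbonyl in an outer-sphere arrangement and to ease the charge gathering on O4, with no proton moving. It judged the ketone only moderately electrophilic, as the ring oxygen donated through the fused double bond while the sulfur and the electron-poor imine offset part of that. It reasoned that separating charges cost dearly in the gas phase, yet ions in contact, with the alkoxide still held by N6-H6 and the cationic metal able to fill the open site, made for a modest uphill step, with a little added for the ketone's lost conjugation. It expected a low barrier from the strong hydride donor and the hydrogen-bond help, and a saddle somewhat late, with H3 still near the metal.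

Now turn to the calculation. How far has H3 travelled? C5-H3 is 1.56 Å at the top of the barrier. The guess of 1.60 Å for C5-H3 in the transition structure was 0.04 Å too long. Ru3-H3 is 1.77 Å at the top of the barrier. The guess for Ru3-H3 in the transition structure, 1.84 Å, proved 0.07 Å too long. At the top of the barrier the angle Ru3-H3-C5 comes to 148°, and at the top of the barrier Ru3-N6 stands at 2.18 Å. And what of the carbonyl? O4-C5 is 1.26 Å at the top of the barrier. And its neighbour on the pincer? At the top of the barrier N6-H6 is 1.02 Å, and at the top of the barrier O4···H6 measures 2.26 Å. The angle N6-H6-O4 is 139° at the top of the barrier.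

Where does H3 finish? The drawing omits it, but at the end H3 is still held by Ru3 as well. And the ions? At the end H6 is still on N6 and holds O4, and the two ions lie together as a pair. Bond lengths at the start and the end are left out, as too few were checked.

What does all this cost? OrbMol v2 approximates ωB97M-V/def2-TZVPD, and a small network trained at this level on like steps corrected the electronic energies. Electronic energies hold no zero-point energy, and a hydrogen moves in this step. Values are gas-phase electronic energy, counted from the first minimum. The step has to cross a 14.6 kcal/mol barrier. One conformer and arrangement of the partners was followed, and a lower one is not ruled out. The guess for the barrier, 10.5 kcal/mol, turned out 4.1 kcal/mol too low. And where does the step finish on this scale? The step ends 11.3 kcal/mol above its start. The guess for end minus start, 5.0 kcal/mol, was 6.3 kcal/mol too low.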